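`C[S@:1]([CH2:7][C:6](C1OCCO1)=[CH2:3])=[O:4]`

Let us begin with what is drawn on the board. Sulfur S1 carries a methyl group, the oxygen O4 and the methylene carbon C7. C7 is bonded to C6, which bears a ring and is doubly bonded to the methylene end C3. That ring is five-membered and holds two oxygen atoms. Here is the step we want to talk through: `C[S@:1]([CH2:7][C:6](C1OCCO1)=[CH2:3])=[O:4]>>C[S:1][O:4][CH2:3][C:6](C1OCCO1)=[CH2:7]`. Reading across, we see that C3-O4 forms and C7-S1 breaks. C6-C7 rises to a double bond, and C3-C6 and S1-O4 each drop to a single bond. Sulfur keeps its methyl group and its oxygen, and the ring stays on C6. The step drawn here, read from left to right, is a [2,3]-sigmatropic rearrangement of an allylic sulfoxide or selenoxide (the Mislow-Evans type).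

We have a saddle point between these two structures, and we want its height. How high is it? From which point do we count? How far does the number move when the geometries stay and the level of theory changes? And how far does it move with a continuum around the molecule?

Let us fix our terms. Energies are given in electronic energy at ωB97M-V/def2-TZVP//B3LYP-D3(BJ)/def2-SVP in the gas phase and a barrier is counted from the reactant at its lowest located minimum, unless something else is named. On that footing, the calculation gives a 29.8 kcal/mol barrier at ωB97M-V/def2-TZVP//B3LYP-D3(BJ)/def2-SVP in the gas phase, in electronic energy, above the reactant at its lowest located minimum.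

Now we look at the starting point of the count. The minimum at the reactant end of the path is a starting point of its own. From there, the same saddle point has a 27.8 kcal/mol barrier at ωB97M-V/def2-TZVP//B3LYP-D3(BJ)/def2-SVP in the gas phase, in electronic energy, above the minimum at the reactant end of the path.

Next we leave the structures alone and turn to the method behind the energy. One set of structures, the saddle point and the minima on both sides as optimised at B3LYP-D3(BJ)/def2-SVP, gives a barrier in electronic energy above the reactant at its lowest located minimum in the gas phase of 15.2 kcal/mol at B3LYP-D3(BJ)/def2-SVP, 23.3 kcal/mol at B3LYP-D3(BJ)/def2-TZVP, 24.6 kcal/mol at M06-2X/6-311+G(d,p) and 29.8 kcal/mol at ωB97M-V/def2-TZVP. We can take the shifts one at a time. With B3LYP-D3(BJ)/def2-SVP as the reference, B3LYP-D3(BJ)/def2-TZVP//B3LYP-D3(BJ)/def2-SVP gives a barrier, counted from the reactant at its lowest located minimum, that is 8.1 kcal/mol higher, in electronic energy in the gas phase. Beside it, with B3LYP-D3(BJ)/def2-SVP as the reference, M06-2X/6-311+G(d,p)//B3LYP-D3(BJ)/def2-SVP gives a barrier, counted from the reactant at its lowest located minimum, that is 9.4 kcal/mol higher, in electronic energy in the gas phase.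

Last come the continuum models. At B3LYP-D3(BJ)/def2-SVP, in electronic energy, a conductor-like polarizable continuum model of acetonitrile in place of the gas phase raises the barrier, counted from the reactant at its lowest located minimum, by 3.3 kcal/mol. With the same solvent and the other model, at B3LYP-D3(BJ)/def2-SVP, in electronic energy, the SMD (solvation model based on density) continuum model of acetonitrile in place of the gas phase raises the barrier, counted from the reactant at its lowest located minimum, by 2.6 kcal/mol. We now turn to the second solvent. At B3LYP-D3(BJ)/def2-SVP, in electronic energy, a conductor-like polarizable continuum model of toluene in place of the gas phase raises the barrier, counted from the reactant at its lowest located minimum, by 1.9 kcal/mol. Its other model completes the set: at B3LYP-D3(BJ)/def2-SVP, in electronic energy, the SMD (solvation model based on density) continuum model of toluene in place of the gas phase raises the barrier, counted from the reactant at its lowest located minimum, by 1.4 kcal/mol.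

Where does the step lead? The path closes with a reaction energy of 2.8 kcal/mol at ωB97M-V/def2-TZVP//B3LYP-D3(BJ)/def2-SVP in the gas phase, in electronic energy, between the minima at the two ends of the path. Beside it stands a reaction energy of -6.1 kcal/mol at B3LYP-D3(BJ)/def2-SVP in the gas phase, in electronic energy, between the minima at the two ends of the path.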